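Bonds to make and break in `CO[C:7](=[O:1])[CH-:2][N+:8]#[C:5]c1cccc([N+](=O)[O-])c1>>CO[c:7]1[o:1][c:5](-c2cccc([N+](=O)[O-])c2)[n:8][cH:2]1`: C5-O1 forms, and no bond breaks.

Read the left side atom by atom. C7 is the carbon of the ester group: it carries the methoxy group and the double bond to O1. C2 is the next atom along, a carbon with one hydrogen and a formal negative charge. N8 carries a formal positive charge and has a triple bond to C5, and C5 holds the nitrophenyl ring. So the chain runs O1, C7, C2, N8, C5, and its two ends are the atoms that meet.

On the right those five atoms make a five-membered ring. Write that ring with localised double bonds: C7-O1 drops to a single bond and C2-C7 rises to a double bond. C5-N8, triple on the left, is double in that drawing. The formal charges on C2 and N8 are gone, the methoxy group stays on C7, and the nitrophenyl ring stays on C5.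

The step drawn here, read from left to right, is a ring closure of a C-acyl nitrile ylide to an oxazole.

The saddle point of this step and the minima on both sides were optimised at B3LYP-D3(BJ)/def2-SVP. The other two levels in these notes are single points on those geometries. Open questions: how far does the barrier shift on leaving the geometry's own level? How high is the barrier at each level? And what reaction energy does each level give?

Note to self on the bookkeeping: what follows is electronic energy at B3LYP-D3(BJ)/def2-SVP in the gas phase, with each barrier counted from the reactant at its lowest located minimum, wherever nothing else is named.

Shifts, one level at a time. From B3LYP-D3(BJ)/def2-SVP to M06-2X/6-31G(d)//B3LYP-D3(BJ)/def2-SVP the barrier, counted from the reactant at its lowest located minimum, moves by 0.8 kcal/mol: the two values count as about the same; both barriers are in electronic energy in the gas phase. On to the other single-point level: from B3LYP-D3(BJ)/def2-SVP to PBE0-D3(BJ)/def2-TZVP//B3LYP-D3(BJ)/def2-SVP the barrier, counted from the reactant at its lowest located minimum, moves by 0.3 kcal/mol: the two values count as about the same; both barriers are in electronic energy in the gas phase.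

Now the heights themselves, with the geometry's own level at the head of the list: on the geometries optimised at B3LYP-D3(BJ)/def2-SVP, the saddle point's and those of the minima on both sides, the barrier in electronic energy above the reactant at its lowest located minimum in the gas phase comes to 6.3 kcal/mol at B3LYP-D3(BJ)/def2-SVP, 7.1 kcal/mol at M06-2X/6-31G(d) and 6.0 kcal/mol at PBE0-D3(BJ)/def2-TZVP.

For the step as a whole, from open chain to closed ring, my notes start with a reaction energy of -24.6 kcal/mol between the reactant and the product, each at its lowest located minimum, in electronic energy at B3LYP-D3(BJ)/def2-SVP in the gas phase. Next to that goes a reaction energy of -33.2 kcal/mol between the reactant and the product, each at its lowest located minimum, in electronic energy at M06-2X/6-31G(d)//B3LYP-D3(BJ)/def2-SVP in the gas phase. The set ends with a reaction energy of -29.1 kcal/mol between the reactant and the product, each at its lowest located minimum, in electronic energy at PBE0-D3(BJ)/def2-TZVP//B3LYP-D3(BJ)/def2-SVP in the gas phase.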